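Question: for the loss of dihydrogen from `C[NH:3][C:1](=[O:4])[CH2:6]O`, what barrier does each level of theory give when all levels use the same optimised structures?

The bonds come first. N3-H3 breaks and C6-H6 breaks, and the two freed hydrogen atoms join as H3-H6 forms, which gives `[H][H]`. O4-C6 forms, and the carbonyl oxygen is thereby tied to the carbon that bears the hydroxyl group. In the drawn structures C1-O4 drops to a single bond and N3-C1 rises to a double bond. C1, O4 and C6 are then all joined to one another, so the product `C/N=C1\O[C@H]1O` holds a ring of three atoms with the methylated nitrogen doubly bonded to it from outside. With labels the whole change is `C[NH:3][C:1](=[O:4])[CH2:6]O>>C/[N:3]=[C:1]1\[O:4][C@H:6]1O.[H][H]`. At the saddle point the reacting atoms form a ring of six atoms: H3, N3, C1, O4, C6 and H6.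

How high is the saddle point above the starting amide, and how much energy separates the two ends of the path? A convention is needed before any energy is named: the level is B3LYP-D3(BJ)/def2-SVP in the gas phase and the energies are given in electronic energy, unless something else is named; a barrier is counted from the minimum at the reactant end of the path. On its own structures the geometry's level yields a reaction energy of 70.9 kcal/mol in electronic energy between the minima at the two ends of the path at B3LYP-D3(BJ)/def2-SVP in the gas phase.

Every other level enters as a single point on those same structures. What do the four levels give for the climb? In the calculation, keeping the structures of the saddle point and of the minima on both sides as B3LYP-D3(BJ)/def2-SVP gave them, the barrier in electronic energy above the minimum at the reactant end of the path in the gas phase is 89.9 kcal/mol at B3LYP-D3(BJ)/def2-SVP, 90.9 kcal/mol at B3LYP/def2-SVP, 97.2 kcal/mol at M06-2X/def2-TZVP and 95.0 kcal/mol at ωB97M-V/def2-TZVP.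

What is the difference against the geometry's own level? For one of the two levels with the triple-zeta basis set, set against B3LYP-D3(BJ)/def2-SVP, M06-2X/def2-TZVP//B3LYP-D3(BJ)/def2-SVP raises the barrier, counted from the minimum at the reactant end of the path, by 7.3 kcal/mol, both in electronic energy in the gas phase. The products' side at this level comes out as a reaction energy of 68.4 kcal/mol in electronic energy between the minima at the two ends of the path at M06-2X/def2-TZVP//B3LYP-D3(BJ)/def2-SVP in the gas phase. For the remaining level, set against B3LYP-D3(BJ)/def2-SVP, ωB97M-V/def2-TZVP//B3LYP-D3(BJ)/def2-SVP raises the barrier, counted from the minimum at the reactant end of the path, by 5.1 kcal/mol, both in electronic energy in the gas phase.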